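`[BH3-:6][NH3+:3].[CH2:5]=[O:4]>>[BH2:6][NH2:3].[CH3:5][OH:4]`

`[BH3-:6][NH3+:3].C1CC1[CH:5]=[O:4]>>[BH2:6][NH2:3].C1CC1[CH2:5][OH:4]`

Taken from left to right as drawn, the one reaction is a transfer of two hydrogens from an amine borane to a carbonyl group and so is the other.

The single change between the two structures is the group on C5: hydrogen in the hydrogen member, cyclopropyl in the cyclopropyl member. On the left-hand side of each reaction stand the amine borane, with a formal negative charge on B6 and a formal positive charge on N3, and the carbonyl compound, with its double bond C5-O4. On the right-hand side stand the neutral boron-nitrogen compound, which lacks H6 and H3, and an alcohol. In both members the right-hand side has two new bonds, H3-O4 and H6-C5; the bonds H3-N3 and B6-H6 are gone, and C5-O4 drops to a single bond. The changed group sits on C5 itself, an atom whose bonds change, on both sides of each reaction; in the cyclopropyl member one ring carbon is joined to C5, and the other two ring carbons lie further off.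

Lower means further towards the negative; at 1.0 kcal/mol or less apart, two reaction energies are too close to call; the four numbers rest on the structures optimised in the gas phase; neither the kind of energy nor the level changes: each number is an electronic reaction energy at B3LYP-D3(BJ)/def2-SVP; both reaction energies are defined alike: the difference between the separate, relaxed molecules of the two sides, with the left-hand side subtracted. Taken in the gas phase, the reaction energy is -26.6 kcal/mol in the hydrogen member's case and -18.6 kcal/mol in the cyclopropyl member's; the difference comes to 8.0 kcal/mol, and the lower value belongs to the hydrogen member. The hydrogen member's reaction energy in a conductor-like polarizable continuum model of toluene amounts to -21.0 kcal/mol, the cyclopropyl member's to -12.7 kcal/mol, so that the hydrogen member lies 8.3 kcal/mol lower. Subtracting the hydrogen member's reaction energy from the cyclopropyl member's gives the energy of a formal exchange: the cyclopropyl member's reaction forwards, the hydrogen member's backwards. From the gas phase to the conductor-like model of toluene, +5.6 kcal/mol is the shift of the hydrogen member's reaction energy and +5.9 kcal/mol that of the cyclopropyl member's; with its sign, the difference is +8.0 kcal/mol before and +8.3 kcal/mol after the change, 0.3 kcal/mol apart. The count for this class covers 271 pairs built from 249 reactions: 0.4 kcal/mol is the median size of a difference's change, 5.8 kcal/mol that of a reaction energy's shift; in eight pairs out of ten the change is 0.7 kcal/mol or less; 198 pairs can be ranked in the gas phase, and in the conductor-like model of toluene the ranking is unchanged in 190, reversed in none and lost, as too close, in 8; that count includes this pair. For one more pair from the class, the difference in the gas phase serves as the estimate in the conductor-like model of toluene, to within 0.7 kcal/mol eight times out of ten; of the 198 ranked pairs the ranking survives in 190; the 0.4 kcal/mol of a difference compares with 5.8 kcal/mol for a reaction energy on its own: at least double; agreement between the two settings is counted; the accuracy of the continuum model is a separate matter. Carried over unchanged, this pair's difference would be off by 0.3 kcal/mol, within the 0.7 kcal/mol allowed; in the gas phase as in the conductor-like model of toluene, the lower reaction energy belongs to the hydrogen member.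

How often such an estimate holds was counted on some computed cases of the class; for further cases it may hold less often.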